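`C[C:2](=[N+:4]=[N-:1])[CH2:6][NH2:3]`

A: C2 carries a methyl group and the diazo group, and its other neighbour is C6, a methylene carbon that bears the amino group. The reaction as drawn is `C[C:2](=[N+:4]=[N-:1])[CH2:6][NH2:3]>>C[C:2](/[N:4]=[N:1]\[NH2:3])=[CH2:6]`.

B: Which bonds must change?

A: The amino nitrogen N3 moves from C6 to the terminal nitrogen N1. N3-N1 forms and N3-C6 breaks. C2-C6 rises to a double bond, and C2-N4 drops to a single bond. The methyl group stays on C2, and the three nitrogens end up as a chain on that carbon.

B: What does the saddle point look like?

A: At the saddle point the reacting atoms N3, N1, N4, C2 and C6 form a ring of five atoms. That saddle point and the minima on both sides were optimised at B3LYP-D3(BJ)/def2-SVP. Every other level here is a single point on those geometries.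

B: Then two questions are open. How high is the barrier at the level of the geometries, and how far does the number differ at the other levels?

A: What follows is electronic energy at B3LYP-D3(BJ)/def2-SVP in the gas phase wherever nothing else is named, with each barrier counted from the minimum at the reactant end of the path. The calculation puts the step at a 50.8 kcal/mol barrier in electronic energy above the minimum at the reactant end of the path at B3LYP-D3(BJ)/def2-SVP in the gas phase.

B: And at B3LYP/def2-SVP?

A: That single point yields a 51.4 kcal/mol barrier in electronic energy above the minimum at the reactant end of the path at B3LYP/def2-SVP//B3LYP-D3(BJ)/def2-SVP in the gas phase.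

B: How high is it at M06-2X/def2-TZVP?

A: Here the step shows a 54.7 kcal/mol barrier in electronic energy above the minimum at the reactant end of the path at M06-2X/def2-TZVP//B3LYP-D3(BJ)/def2-SVP in the gas phase.

B: What about ωB97M-V/def2-TZVP?

A: This one comes to a 52.2 kcal/mol barrier in electronic energy above the minimum at the reactant end of the path at ωB97M-V/def2-TZVP//B3LYP-D3(BJ)/def2-SVP in the gas phase.

B: The two ends of the path are still open. How do they lie at each of these levels, in the same order?

A: For the geometries' own level, the step has a reaction energy of 12.2 kcal/mol in electronic energy between the minima at the two ends of the path at B3LYP-D3(BJ)/def2-SVP in the gas phase. Next comes a reaction energy of 12.7 kcal/mol in electronic energy between the minima at the two ends of the path at B3LYP/def2-SVP//B3LYP-D3(BJ)/def2-SVP in the gas phase. Then stands a reaction energy of 12.7 kcal/mol in electronic energy between the minima at the two ends of the path at M06-2X/def2-TZVP//B3LYP-D3(BJ)/def2-SVP in the gas phase. The list closes with a reaction energy of 10.8 kcal/mol in electronic energy between the minima at the two ends of the path at ωB97M-V/def2-TZVP//B3LYP-D3(BJ)/def2-SVP in the gas phase.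

B: Back to the barrier. Measured against the level of the geometries, what is the shift for B3LYP/def2-SVP?

A: In electronic energy in the gas phase, the change from B3LYP-D3(BJ)/def2-SVP to B3LYP/def2-SVP//B3LYP-D3(BJ)/def2-SVP moves the barrier, counted from the minimum at the reactant end of the path, by 0.6 kcal/mol, which counts as about the same.

B: And for M06-2X/def2-TZVP?

A: In electronic energy in the gas phase, the change from B3LYP-D3(BJ)/def2-SVP to M06-2X/def2-TZVP//B3LYP-D3(BJ)/def2-SVP raises the barrier, counted from the minimum at the reactant end of the path, by 3.9 kcal/mol.

B: Finally, what is the shift for ωB97M-V/def2-TZVP?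

A: In electronic energy in the gas phase, the change from B3LYP-D3(BJ)/def2-SVP to ωB97M-V/def2-TZVP//B3LYP-D3(BJ)/def2-SVP raises the barrier, counted from the minimum at the reactant end of the path, by 1.4 kcal/mol.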